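`N#Cc1ccc(-[c:6]2[n:8][n:7](C3CC3)[c:9](=O)[o:1]2)cc1`

A para-cyanophenyl group sits on C6 and a cyclopropyl group on N7 in the reaction as drawn, `N#Cc1ccc(-[c:6]2[n:8][n:7](C3CC3)[c:9](=O)[o:1]2)cc1>>N#Cc1ccc([C:6]#[N+:8][N-:7]C2CC2)cc1.O=[C:9]=[O:1]`. The step drawn here, read from left to right, is a loss of carbon dioxide from a 1,3,4-oxadiazol-2(3H)-one to a nitrile imine. The reactant `N#Cc1ccc(-[c:6]2[n:8][n:7](C3CC3)[c:9](=O)[o:1]2)cc1` is a neutral five-membered ring that runs from C6 through N8, N7, C9 and O1 back to C6, with a double bond between C6 and N8. C9 is the ring's carbonyl carbon: it is bonded to N7 and O1 and carries an exocyclic oxygen, which bears no label in the drawing. N8 carries no substituent, and O1 is the ring oxygen between C6 and C9. Two ring bonds break: C6-O1, at the carbon that bears the cyanophenyl group, and N7-C9, at the nitrogen that bears the cyclopropyl group. These two cuts part the ring atoms into a chain of C6, N8 and N7 and a pair of C9 and O1. The pair leaves with the carbonyl oxygen as carbon dioxide, `O=[C:9]=[O:1]`, in which C9-O1 rises to a double bond. In the chain, `N#Cc1ccc([C:6]#[N+:8][N-:7]C2CC2)cc1`, C6-N8 is drawn as a triple bond, N8 bears a formal positive charge, and N7, now bonded to N8 and the cyclopropyl group alone, bears a formal negative charge. On geometries from B3LYP-D3(BJ)/def2-SVP throughout: electronic energies in the gas phase, with barriers from the reactant at its lowest located minimum. 55.9 kcal/mol at B3LYP-D3(BJ)/def2-SVP, 63.1 kcal/mol at ωB97M-V/def2-TZVP: this step's barrier moves by +7.2 kcal/mol between the two. In its class 111 steps are computed alike, median move +5.7 kcal/mol; eight of ten moves range from +5.0 kcal/mol to +6.7 kcal/mol: this step lies over the upper end of that span. For a next step computed alike expect the barrier at ωB97M-V/def2-TZVP within 1.0 kcal/mol of its barrier at B3LYP-D3(BJ)/def2-SVP plus the class's median: it held in eight of ten or more of these steps. With nothing added this step's barriers at B3LYP-D3(BJ)/def2-SVP and at ωB97M-V/def2-TZVP lie 7.2 kcal/mol apart; the sum with the median, 61.6 kcal/mol, is 1.5 kcal/mol off, outside the allowance. The 111 steps counted do not include this step.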